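Which bonds have to be made and which broken in `[CH:8]#[N+:9][CH2-:5].CC(=O)OCC[C:1]#[CH:4]>>CC(=O)OCC[C:1]1=[CH:4][CH:8]=[N:9][CH2:5]1`, and what sits at each reacting atom? The step drawn here, read from left to right, is a 1,3-dipolar cycloaddition of a nitrile ylide to an alkyne. Two bonds have to be made, C8-C4 and C5-C1, and the drawing shows no bond broken outright. The ylide on the left is a chain of three heavy atoms: C8 carries one hydrogen and is triply bonded to N9, which bears a positive formal charge, and N9 is singly bonded to C5, a methylene carbon with a negative formal charge. The alkyne on the left is an acetate ester: C4 carries one hydrogen and is triply bonded to C1, and C1 carries a two-carbon chain that ends in the ester oxygen. On the right stands one neutral molecule with a five-membered ring of C1, C4, C8, N9 and C5. The new C8-C4 bond joins two carbons that each carry one hydrogen, and the new C5-C1 bond joins the methylene carbon to the carbon that carries the chain. C4-C1 is a double bond in the ring, and the carbon-nitrogen triple bond of the ylide is a ring double bond as well. By reaction energy is meant the difference between the separate, relaxed molecules of the two sides; all energies are electronic energies in the gas phase; the two levels differ in how the energy is computed, not in the structures: the geometries are those of B3LYP-D3(BJ)/def2-SVP. This step's reaction energy is -87.0 kcal/mol at B3LYP/def2-SVP and -93.4 kcal/mol at B3LYP-D3(BJ)/def2-SVP; the shift is -6.4 kcal/mol. In this class, with 296 steps counted, shifts run from -9.4 kcal/mol to -5.8 kcal/mol in eight cases of ten, with a median of -7.3 kcal/mol; this step, one of those counted, lies inside that span. On a further step of the class, take 7.3 kcal/mol off the value at B3LYP/def2-SVP, and the result estimates that step's reaction energy at B3LYP-D3(BJ)/def2-SVP, give or take 2.1 kcal/mol, that span's farthest reach from its median; what the margin covers is the shift's spread among the counted steps, not the error of either level. On this step: -87.0 kcal/mol less 7.3 kcal/mol gives -94.3 kcal/mol; the value computed at B3LYP-D3(BJ)/def2-SVP is -93.4 kcal/mol; the two values lie 0.9 kcal/mol apart, inside the margin.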